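`C[C:5](=[CH2:9])[O:3][CH2:7]/[CH:8]=[CH:2]/C(F)(F)F`

A trifluoromethyl group sits on C2, a methyl group sits on C5, and the oxygen O3 lies between C5 and C7; C7 and C9 are methylene carbons with no substituent of their own, and C8 bears one hydrogen and nothing else. The reaction as drawn is `C[C:5](=[CH2:9])[O:3][CH2:7]/[CH:8]=[CH:2]/C(F)(F)F>>C[C:5]([CH2:9][C@@H:2](C(F)(F)F)[CH:8]=[CH2:7])=[O:3]`. As drawn, from left to right, this step is a Claisen-type [3,3]-sigmatropic rearrangement of an allyl vinyl or allyl aryl ether, sulfide or amine.

The reactant is an open chain. C5 carries the methyl group, is double-bonded to the methylene carbon C9, and is joined through O3 to C7. C7 is joined to C8, and C8 is double-bonded to C2. That double bond is drawn trans, and C2 bears one hydrogen beside its trifluoromethyl group. So the oxygen stands between two carbon units, each with a double bond, and the outer carbons of these units, C9 and C2, are the atoms that must meet.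

The product is a ketone. O3 is now a carbonyl oxygen on C5, which keeps its methyl group. C5 is joined through C9, now a methylene link, to C2. C2 carries the trifluoromethyl group, one hydrogen and C8, and C8 is double-bonded to C7, a terminal methylene carbon. So C2, an alkene carbon in the reactant, is a stereocentre in the product, with four different groups on it, and the product is drawn with one definite configuration.

Now the bonds, atom by atom. C9-C2 forms: this new carbon-carbon bond joins the methylene end C9 to the carbon that bears the trifluoromethyl group. O3-C7 breaks, so the allyl unit leaves the oxygen. C5-O3 rises to a double bond, and C7-C8 rises to a double bond. C9-C5 drops to a single bond, and C8-C2 drops to a single bond. One bond forms, one breaks, and the two double bonds of the reactant each move over by one position. No atom leaves and none comes in: the trifluoromethyl group stays on C2 and the methyl group stays on C5. At the saddle point the reacting atoms C9, C5, O3, C7, C8 and C2 form a ring of six atoms, in the shape of a boat.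

How far a bond has come means the share that it has made of its change in Wiberg bond order between the path's two ends; energies are electronic, at B3LYP-D3(BJ)/def2-SVP, in the gas phase, counted from the minimum at the reactant end of the path. The barrier comes to 29.1 kcal/mol, the reaction energy to -19.2 kcal/mol. At the saddle point C9-C2 measures 2.38 Å (bond order 0.30) and O3-C7 measures 1.90 Å (bond order 0.45). There the two forming and breaking bonds have come 42% of their way on the mean; in its class, 2,117 steps computed alike, the median is 44% and eight of ten lie between 37% and 54%: this step lies inside that span. Of these steps the half with a reaction energy of -16.3 kcal/mol or under has its saddle points at a median of 41%, the other half at 46%: in this class the bonds have come less far at the saddle points of the more downhill steps; this step is of the more downhill half. Beside two other classes computed alike, from the most downhill on, each with its median reaction energy and the median of how far the bonds have come at its saddle points: an allylboration of an aldehyde, 67 steps: -36.4 kcal/mol, 38%; this step's class, 2,117 steps: -16.3 kcal/mol, 44%; an electrocyclic ring opening of a cyclobutenone to a vinylketene, 632 steps: -1.5 kcal/mol, 59%. In this step's class the bonds have come within 10 points of the class's median in eight of ten or more of the steps: so much to allow for on a next step of the class; less far the more downhill that next step is.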